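`COc1cccc([C@@H:7]([CH3:2])[O:9][CH:3]=[O:1])c1`

The ring where the bonds change has six atoms at the saddle point: H2, C2, C7, O9, C3, O1, and back to H2. Drawn out, the step is `COc1cccc([C@@H:7]([CH3:2])[O:9][CH:3]=[O:1])c1>>COc1cccc([CH:7]=[CH2:2])c1.[O:9]=[CH:3][OH:1]`. As drawn, from left to right, this step is an ester pyrolysis (syn elimination of an acid from a carboxylic or carbonic ester).

For my own reference, on the left stands `COc1cccc([C@@H](C)OC=O)c1`, the formate ester of a secondary benzylic alcohol. On the right stand two molecules: `C=Cc1cccc(OC)c1`, meta-methoxystyrene, and `O=CO`, formic acid.

Walk the ring atom by atom. C2 is the carbon of a methyl group, and H2 is one of its three hydrogens. C7 is the benzylic carbon, a stereocentre as drawn; it carries one hydrogen, that methyl group, the aromatic ring and O9. O9 is the ester oxygen linking C7 to C3. C3 is the formyl carbon, bearing one hydrogen and no carbon substituent, and O1 is the carbonyl oxygen on it.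

Now the bookkeeping. One bond forms and two break. H2-O1 is the new bond. H2-C2 breaks, and C7-O9 breaks. Three more bonds in the ring change order: C2-C7 rises to a double bond, O9-C3 rises to a double bond, and C3-O1 drops to a single bond.

Worth writing down, since it is easy to mix up: the two oxygens trade jobs. O1 starts as the carbonyl oxygen and ends as the hydroxyl oxygen carrying the former H2. O9 starts as the bridging ester oxygen and ends as the carbonyl oxygen of the acid.

What stays put: C7 keeps its hydrogen and the aromatic ring and becomes the inner vinyl carbon. C2 keeps two hydrogens and becomes the terminal methylene carbon. C3 keeps its hydrogen. The stereocentre at C7 is gone on the right side.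

Beyond the reacting atoms, the one substituent to note is the methoxy group on the aromatic ring. It stands meta to the ring position that carries C7, and both ring positions next to that carbon hold hydrogen.

How far a bond has come means the share that it has made of its change in Wiberg bond order between the path's two ends; energies are electronic, at B3LYP-D3(BJ)/def2-SVP, in the gas phase, counted from the minimum at the reactant end of the path. 40.1 kcal/mol is the barrier, +7.6 kcal/mol the reaction energy. At the saddle point H2-O1 measures 1.43 Å (bond order 0.28), H2-C2 measures 1.24 Å (bond order 0.56) and C7-O9 measures 2.22 Å (bond order 0.24). 50%: so far, on the mean, the three forming and breaking bonds have come at the saddle point; over 68 steps of the class, computed alike, the median is 53%, and the middle eight tenths run from 50% to 55%: this step lies at the lower edge of that span, within a point of its end. These steps split at their median reaction energy, +9.2 kcal/mol: the less uphill half has its saddle points at a median of 52%, the other half at 54%: 2 points apart, the less uphill half the less far along, but step by step the tie is weak (a correlation of +0.36 between reaction energy and progress; under +0.50): in this class the two halves do not part clearly; this step is of the less uphill half. Three classes computed alike, in the order of their median reaction energies, each with that median and with the median of how far the bonds have come at its saddle points: 205 steps of the kind a Curtius rearrangement: -47.6 kcal/mol, 34%; 69 steps of the kind a ring closure of an alpha-diazoimine to a 1,2,3-triazole: -21.5 kcal/mol, 20%; this step's own class, 68 steps: +9.2 kcal/mol, 53%. Eight of ten or more of the steps of this step's class keep within 3 points of its median; allow for as much on a next step of the class. At the more reliable ωB97M-V/def2-TZVP the median reaction energy for the Curtius rearrangement would be about -56 kcal/mol in place of -47.6 kcal/mol.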